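`CC(C)(C)OC(=O)[CH:1]=[N+:3]=[N-:7].FC(F)C[C:6]#[CH:8]`

Two bonds have to be made, C1-C8 and N7-C6, and neither partner loses an atom on the way. Alongside them, C1-N3 drops to a single bond, and C8-C6 is drawn triple on the left of the arrow and double on the right. The reaction as drawn is `CC(C)(C)OC(=O)[CH:1]=[N+:3]=[N-:7].FC(F)C[C:6]#[CH:8]>>CC(C)(C)OC(=O)[C@H:1]1[N:3]=[N:7][C:6](CC(F)F)=[CH:8]1`. As drawn, from left to right, this step is a 1,3-dipolar cycloaddition of a diazo compound to an alkyne.

Take the left side. C1 is the diazo carbon: it carries one hydrogen and the tert-butyl ester group, and it is joined to N3, which bears the formal plus charge, while the end nitrogen N7 bears the formal minus charge. The alkyne is terminal: C8 carries the hydrogen at the open end, and C6 carries the difluoroethyl chain through a methylene group. On the right, the atoms C1, N3, N7, C6 and C8 make a ring of five atoms and the formal charges are gone. The two nitrogens N3 and N7 are drawn with a double bond between them on both sides of the arrow. The drawing also fixes which end goes where: C8, the carbon with the hydrogen, is joined to C1, and C6, the carbon with the chain, is joined to N7. So the ester group and the difluoroethyl chain end up on opposite sides of the ring. That leaves what the drawing cannot tell: how high the path climbs, and where along it the transition state lies.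

For the path itself, energies are given in electronic energy at B3LYP-D3(BJ)/def2-SVP in the gas phase and a barrier is counted from the complex of the two partners, unless something else is named. Bond orders are Wiberg bond orders in the IAO basis and charges are IAO charges. The atoms to watch are C1 and C8, and N7 and C6. 1% into the stretch of the path in which the bonds change, the electronic energy at B3LYP-D3(BJ)/def2-SVP in the gas phase stands at 11.4 kcal/mol above the complex of the two partners; C1-C8 is 2.57 Å long (bond order 0.06), N7-C6 is 2.61 Å long (0.05).

How high is the top of the climb? The calculation gives a 21.3 kcal/mol barrier at B3LYP-D3(BJ)/def2-SVP in the gas phase, in electronic energy, above the complex of the two partners. Beside it stands a 23.2 kcal/mol barrier at ωB97M-V/def2-TZVP//B3LYP-D3(BJ)/def2-SVP in the gas phase, in electronic energy, above the complex of the two partners.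

Where on the stretch does the transition state lie? 33% of the stretch of the path in which the bonds change lies before the transition state. And how much of the bond change is done at that point? At the transition state the two forming bonds stand, on average, at 29% of their change in bond order; under 40% counts as early and over 60% as late, so it is early; the per cent of the stretch measures something else, the place on the way. The path has a single stage.

Now C1-C8 and N7-C6 once more. 97% into the stretch of the path in which the bonds change, the electronic energy at B3LYP-D3(BJ)/def2-SVP in the gas phase stands at 31.2 kcal/mol below the complex of the two partners; C1-C8 is 1.53 Å long (bond order 0.98), N7-C6 is 1.58 Å long (0.97). From the point at 97% of that stretch the energy has 7.8 kcal/mol yet to fall to the minimum at the product end of the path. The step comes out with a reaction energy of -39.0 kcal/mol at B3LYP-D3(BJ)/def2-SVP in the gas phase, in electronic energy, between the minima at the two ends of the path.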